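Student: If a paper quotes one barrier for the addition of `C[N:5]=[O:6]` to `CC[c:8]1[cH:2][cH:9][cH:4]o1`, how does that number depend on the level at which it is evaluated?

Tutor: Start with the ring of six atoms in which the bonds change at the saddle point: C4, C9, C2 and C8 from the furan `CC[c:8]1o[cH:4][cH:9][cH:2]1`, and N5 and O6 from the nitroso compound `C[N:5]=[O:6]`. Read the drawn structures around that ring. C4 carries a hydrogen and C8 carries the ethyl group, and both are bonded to the ring oxygen of the furan. C4-N5 forms, and C8-O6 forms. Inside the carbon chain, C4-C9 drops to a single bond, C2-C8 drops to a single bond, and C9-C2 rises to a double bond. N5-O6 drops to a single bond. The product `CC[C@@:8]12O[C@@H:4]([CH:9]=[CH:2]1)[N:5](C)[O:6]2` is bicyclic, with the former furan oxygen as a bridge between C4 and C8, and the methyl group stays on N5. The whole step is `CC[c:8]1o[cH:4][cH:9][cH:2]1.C[N:5]=[O:6]>>CC[C@@:8]12O[C@@H:4]([CH:9]=[CH:2]1)[N:5](C)[O:6]2`, and the transition state that was located is the exo one.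

All structures, the saddle point and the minima on both sides, were optimised at B3LYP-D3(BJ)/def2-SVP in the gas phase. The other levels are single points on those structures. Now the questions. How high is the barrier at the level of the optimisation? What does each other level give for it, and for the reaction energy?

Before any energy, the convention: barriers are counted from the separated molecules; unless something else is named they are given in electronic energy, in the gas phase, at B3LYP-D3(BJ)/def2-SVP. For the approach of the two molecules the calculation gives a barrier in electronic energy above the separated molecules at B3LYP-D3(BJ)/def2-SVP in the gas phase that comes to 14.7 kcal/mol. The product side comes with a -6.0 kcal/mol reaction energy in electronic energy between the separate, relaxed molecules of the two sides at B3LYP-D3(BJ)/def2-SVP in the gas phase.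

Take the single points one by one, in the alphabetical order of their names. The first yields a barrier in electronic energy above the separated molecules at M06-2X/def2-TZVP//B3LYP-D3(BJ)/def2-SVP in the gas phase that comes to 20.5 kcal/mol. Set against the level of the optimisation, going from B3LYP-D3(BJ)/def2-SVP to M06-2X/def2-TZVP//B3LYP-D3(BJ)/def2-SVP, in electronic energy in the gas phase, raises the barrier, counted from the separated molecules, by 5.8 kcal/mol. For the balance between the two sides this level has a -8.5 kcal/mol reaction energy in electronic energy between the separate, relaxed molecules of the two sides at M06-2X/def2-TZVP//B3LYP-D3(BJ)/def2-SVP in the gas phase.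

Next, the computed result is a barrier in electronic energy above the separated molecules at PBE0-D3(BJ)/def2-TZVP//B3LYP-D3(BJ)/def2-SVP in the gas phase that comes to 15.2 kcal/mol. Here going from B3LYP-D3(BJ)/def2-SVP to PBE0-D3(BJ)/def2-TZVP//B3LYP-D3(BJ)/def2-SVP, in electronic energy in the gas phase, moves the barrier, counted from the separated molecules, by 0.5 kcal/mol, which counts as about the same. It is paired with a -9.1 kcal/mol reaction energy in electronic energy between the separate, relaxed molecules of the two sides at PBE0-D3(BJ)/def2-TZVP//B3LYP-D3(BJ)/def2-SVP in the gas phase.

The final single point returns a barrier in electronic energy above the separated molecules at ωB97X-D/def2-TZVP//B3LYP-D3(BJ)/def2-SVP in the gas phase that comes to 21.8 kcal/mol. Its companion is a -5.0 kcal/mol reaction energy in electronic energy between the separate, relaxed molecules of the two sides at ωB97X-D/def2-TZVP//B3LYP-D3(BJ)/def2-SVP in the gas phase. As for the shift, going from B3LYP-D3(BJ)/def2-SVP to ωB97X-D/def2-TZVP//B3LYP-D3(BJ)/def2-SVP, in electronic energy in the gas phase, raises the barrier, counted from the separated molecules, by 7.1 kcal/mol.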